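`c1ccc(C[N:9]=[N+:6]=[N-:8])cc1.C[C:5]1=[CH:4]C1>>C[C@@:5]12C[C@@H:4]1[N:8]=[N:6][N:9]2Cc1ccccc1`

`CC[N:9]=[N+:6]=[N-:8].C[C:5]1=[CH:4]C1>>CC[N:9]1[N:6]=[N:8][C@@H:4]2C[C@:5]12C`

One class holds both reactions shown: taken from left to right as drawn, either one is a 1,3-dipolar cycloaddition of an azide to an alkene.

The single change between the two structures is the group on N9: a benzyl group in the benzyl member, an ethyl group in the ethyl member. The left-hand side of each reaction holds two separate molecules. One is the azide, a chain of the three nitrogens N9, N6 and N8, with a double bond N9-N6, a formal positive charge on N6 and a formal negative charge on N8. The other, common to both members, is a three-membered carbon ring with a double bond C5-C4, a methyl group on C5 and a hydrogen on C4. The right-hand side holds one molecule, in which a five-membered ring of N9, N6, N8, C4 and C5 shares C5-C4 with the three-membered ring. Two bonds are new there: N9-C5 and N8-C4. N9-N6 drops to a single bond, C5-C4 drops to a single bond, and the formal charges are gone. No connection present on the left-hand side is lost. The varied group stands directly on N9 on both sides, and N9 is an atom whose bonds change: it ends the azide chain on the left-hand side and is a ring atom on the right-hand side. A methylene carbon of the group is bonded to N9 in both members; the phenyl ring of the benzyl member and the methyl end of the ethyl member stand on that carbon, one atom away from N9.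

A difference of 1.0 kcal/mol or less is too close to call; above that, the lower reaction energy is the more negative or less positive one; the level B3LYP-D3(BJ)/def2-SVP and the gas phase are common to the four reaction energies; reactants and products keep the structures optimised at B3LYP-D3(BJ)/def2-SVP, where their harmonic frequencies are computed as well; a reaction energy is, for both members, the difference between the separate, relaxed molecules of the two sides, left-hand side subtracted from right-hand side; free energy is meant at 298.15 K, with each molecule as an ideal gas at 1 atm; a product that is one molecule has less free motion than the two reactants had, and only the free energy counts that loss of entropy. The reaction energies in electronic energy are -54.1 kcal/mol (the benzyl member) and -52.4 kcal/mol (the ethyl member): the benzyl member is lower in reaction energy by 1.7 kcal/mol. In free energy, -35.2 kcal/mol is computed as the reaction energy of the benzyl member, -34.1 kcal/mol as that of the ethyl member; the two differ by 1.1 kcal/mol, with the benzyl member the lower. The difference, the ethyl member's reaction energy less the benzyl member's, is what a formal exchange would cost or give: the ethyl member's reaction forwards together with the benzyl member's backwards. The step from electronic energy to free energy changes the reaction energy of the benzyl member by +18.9 kcal/mol and that of the ethyl member by +18.3 kcal/mol: the difference goes from +1.7 kcal/mol to +1.1 kcal/mol, a change of 0.6 kcal/mol. For 490 pairs from 505 reactions of the class, the median shift of a reaction energy is 17.6 kcal/mol in size, the median change of a difference 0.4 kcal/mol; eight in ten differences change by 0.7 kcal/mol or less; a lower member is named in electronic energy in 350 pairs; in free energy that member stays lower in 320, gives way in 1, and the call is too close in 29; that count includes this pair. If a further pair from the class is to be judged, take the difference as it stands in electronic energy and use that value in free energy: eight pairs out of ten stay within 0.7 kcal/mol; the ranking is kept in 320 of 350 ranked pairs; for a single reaction energy the median shift is 17.6 kcal/mol, two times the difference's 0.4 kcal/mol or more; the 0.7 kcal/mol reflects how the differences scatter, not how accurate the harmonic treatment is. Held against that rule, this pair's difference changes by 0.6 kcal/mol, within the rule's 0.7 kcal/mol; in electronic energy as in free energy, the lower reaction energy belongs to the benzyl member.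

How often such an estimate holds was counted on some computed cases of the class; for further cases it may hold less often.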